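The ring of atoms in which the bonds change has six members at the saddle point, and the calculation finds it in a chair; the step it carries is `Cc1ccc(/[CH:6]=[CH:5]/[CH2:4][O:9][CH:2]=[CH2:7])cc1>>Cc1ccc([C@@H:6]([CH2:7][CH:2]=[O:9])[CH:5]=[CH2:4])cc1`.

Read the reactant along its chain. C7 is the bare methylene end of a vinyl group, double-bonded to C2. C2 carries O9, the ether oxygen. O9 is bonded to C4, a methylene, and C4 is bonded to C5. C5 is double-bonded to C6, and C6 bears the aryl group, a benzene ring with a methyl group para to the chain. This is an allyl vinyl ether, and the step is a Claisen rearrangement: one molecule goes in, one comes out, and every atom stays on board.

Now compare the two ends of the arrow as a bench chemist reads them. C7 and C6 sit at opposite ends of the chain and share no bond in the reactant. In the product they are bonded, so C7-C6 forms. O9 starts with two carbon neighbours and ends with one, so O9-C4 breaks. That makes one new carbon-carbon bond for one lost carbon-oxygen bond. The double bonds shift as well. C2-O9 rises to a double bond, which turns the ether oxygen into an aldehyde carbonyl. C7-C2 drops to a single bond. On the other side, C4-C5 rises to a double bond and C5-C6 drops to a single bond.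

The product, `[CH2:4]=[CH:5][C@H:6]([CH2:7][CH:2]=[O:9])c1ccc(C)cc1`, is an aldehyde with a terminal alkene. C6 now holds four different groups: the aryl group, the vinyl group made of C5 and C4, the methylene C7 leading to the aldehyde, and a hydrogen. That makes C6 a stereocentre.

How high is the pass through that chair?

No structure was relaxed in a solvent: each number there rests on single points at the gas-phase geometries and is set against the gas phase; energies are electronic, at B3LYP-D3(BJ)/def2-SVP, the barrier counted from the minimum at the reactant end of the path; 0.5 kcal/mol or less counts as about the same. In the calculation the rearrangement has a barrier of 25.9 kcal/mol in the gas phase. For acetonitrile, the conductor-like model lowers the barrier by 1.0 kcal/mol; SMD lowers it by 0.4 kcal/mol: the second counts as about the same as in the gas phase. For toluene, the conductor-like model lowers the barrier by 0.5 kcal/mol; SMD lowers it by 0.2 kcal/mol: both count as about the same as in the gas phase. Acetonitrile and toluene leave the barrier about where the other does, 0.5 kcal/mol apart, both in the conductor-like model. The charges are IAO charges. The labelled atoms are C7, C2, O9, C4, C5 and C6 as drawn: C7-C6 forms, O9-C4 breaks, C2-O9 and C4-C5 rise to double bonds, and C7-C2 and C5-C6 drop to single bonds. At the transition state the labelled atoms bear 0.17 e more charge, signs aside, than at the reactant end of the path. Of every 100 steps computed alike whose labelled atoms bear over 0.10 e more charge, signs aside, at the transition state, acetonitrile in the conductor-like model lowers the barrier in 64, leaves it about the same in 20 and raises it in 16: this step is one of the 64 with the lower barrier; in SMD acetonitrile leaves this step's barrier about the same.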